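The bonds to make and break stand in the reaction as drawn, `C/[C:5]([CH3:2])=[C:6](\C(F)F)[CH:3]=[O:9]>>C[C:5](=[CH2:2])/[C:6](C(F)F)=[CH:3]\[OH:9]`: H2-O9 forms and H2-C2 breaks.

As drawn, from left to right, this step is a [1,5] sigmatropic shift of hydrogen from a methyl group, cis to the carbonyl group, to the oxygen of an enone or enal, giving a dienol.

The left side is the enal `C[C:5]([CH3:2])=[C:6]([CH:3]=[O:9])C(F)F`, an aldehyde whose carbon C3 carries the carbonyl oxygen O9 and is attached to C6 of the alkene C5-C6. The hydrogen H2 starts on C2, one of two methyl carbons on C5. C6 carries a difluoromethyl group. The right side is the dienol `[CH2:2]=[C:5](C)/[C:6](=[CH:3]\[OH:9])C(F)F`, with O9 now a hydroxyl oxygen on C3 carrying H2, and C2 now the methylene end of the diene. Between C2 and O9 the drawing changes each bond of the chain: C2-C5 rises to a double bond, C5-C6 drops to a single bond, C6-C3 rises to a double bond and C3-O9 drops to a single bond.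

Throughout this class one molecule becomes another; energies, geometries and harmonic frequencies alike come from B3LYP-D3(BJ)/def2-SVP, gas phase; both reaction energies are differences between the reactant and the product, each at its lowest located minimum, product side less reactant side. This step's reaction energy: 9.6 kcal/mol in electronic energy, 10.4 kcal/mol with zero-point energy; the correction is +0.8 kcal/mol. Every vibration keeps some energy even at absolute zero, its zero-point energy; no molecule is gained or lost here, so the correction reflects stiffer or softer vibrations, not more or fewer of them. Over 14,077 computed steps of every class in which one molecule becomes another (up to 26 non-hydrogen atoms), around a median of 0.0 kcal/mol, four in five of the corrections lie from -0.9 kcal/mol to +1.8 kcal/mol; a step of an unknown class can go by its electronic reaction energy alone, give or take 1.8 kcal/mol. Narrowed to this class (153 counted steps) the median correction is +0.8 kcal/mol and four in five fall between +0.5 kcal/mol and +1.0 kcal/mol; this step lies inside that range. Knowing the class sharpens the estimate: add 0.8 kcal/mol to the electronic reaction energy of a further step to reach the one with zero-point energy, margin 0.3 kcal/mol, as far as that range reaches from the median; it is the correction's spread that the margin measures: how accurate the reaction energy is at this level is another matter. Here the rule by the count of molecules leaves 9.6 kcal/mol as it stands, and the calculation gives 10.4 kcal/mol: a gap of 0.8 kcal/mol, inside that rule's margin of 1.8 kcal/mol. With the class's median, 9.6 kcal/mol plus 0.8 kcal/mol, the estimate for this step, 10.4 kcal/mol, meets the computed value to the tenth; the nearer estimate is the class's.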